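`COC(=O)[C:1]1=[C:3](c2cccc(F)c2)[N:4](C)[C:2](=[O:5])[C:9]1=[O:10]`

Start with the groups at the reacting atoms: C1 carries a methyl ester group, C3 a phenyl ring with fluorine in the meta position, N4 a methyl group, and C2 and C9 each a carbonyl oxygen, O5 and O10, all in the reaction as drawn: `COC(=O)[C:1]1=[C:3](c2cccc(F)c2)[N:4](C)[C:2](=[O:5])[C:9]1=[O:10]>>COC(=O)[C:1](/[C:3](c1cccc(F)c1)=[N:4]/C)=[C:9]=[O:10].[C-:2]#[O+:5]`. The step drawn here, read from left to right, is a loss of carbon monoxide from a pyrrole-2,3-dione to an imidoylketene.

What is the reactant? It is a five-membered ring of C1, C3, N4, C2 and C9, with a carbon-carbon double bond between C1 and C3 and with the two carbonyl carbons, C2 and C9, bonded to each other.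

Which bonds break? N4-C2 breaks and C2-C9 breaks. With both gone, C2 and O5 stand apart from the other ring atoms. What does that pair become? It is carbon monoxide, a separate molecule of two atoms. C2-O5 is drawn double in the ring and triple in this small product, and the drawing puts a formal negative charge on C2 and a formal positive charge on O5.

And what becomes of the open chain? N4-C3 rises to a double bond. C1-C3 drops to a single bond. C9-C1 rises to a double bond, and C9 then carries two double bonds, one to C1 and one to O10: you are looking at the ketene end of the product.

Barriers are told in electronic energy, at B3LYP-D3(BJ)/def2-SVP; as its zero a barrier has the reactant at its lowest located minimum; every structure stays as optimised in the gas phase; a solvent model changes the energy alone. For this step a barrier of 45.4 kcal/mol in the gas phase stands beside one of 51.0 kcal/mol in a conductor-like polarizable continuum model of acetonitrile; that makes a shift of +5.6 kcal/mol. In the class as counted, 245 steps, eight of ten shifts lie from +4.0 kcal/mol to +6.0 kcal/mol, around a median of +5.1 kcal/mol; this step belongs to those counted and lies within that span. For a further step that belongs to this class, its barrier in the gas phase plus 5.1 kcal/mol stands for the one in the conductor-like model of acetonitrile, in most cases within 1.1 kcal/mol, the span's greatest distance from the median; what the margin covers is the shift's spread among the counted steps, not a model's error. For the step at hand, 45.4 kcal/mol plus 5.1 kcal/mol gives 50.5 kcal/mol; the calculation in the conductor-like model of acetonitrile gives 51.0 kcal/mol; the two lie 0.5 kcal/mol apart, inside the margin; without the 5.1 kcal/mol of the rule the gap is 5.6 kcal/mol.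

How often such an estimate holds was counted on some computed cases of the class; for further cases it may hold less often.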